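`CC[C:4]#[N+:3][CH2-:8].N#CC[CH:9]=[CH2:7]>>CC[C:4]1=[N:3][CH2:8][C@H:9](CC#N)[CH2:7]1`

`[CH:4]#[N+:3][CH2-:8].N#CC[CH:9]=[CH2:7]>>N#CC[C@@H:9]1[CH2:8][N:3]=[CH:4][CH2:7]1`

As drawn, from left to right, either reaction is a 1,3-dipolar cycloaddition of a nitrile ylide to an alkene.

Same in the ethyl member and the hydrogen member: the alkene partner, with its terminal methylene C7 double-bonded to C9 and a cyanomethyl group on C9. Same too is the core of the other partner, the nitrile ylide: C4 is triple-bonded to a positively charged N3, and N3 is joined to C8, a methylene carbon with the formal negative charge. Two bonds form, C4-C7 and C8-C9, and the C7-C9 double bond drops to a single bond. Nothing is drawn as breaking outright. The carbon-nitrogen triple bond of the ylide appears as a double bond in the product, and the formal charges are gone. The one change is the group on C4: an ethyl group in the ethyl member, a hydrogen atom in the hydrogen member. That group sits directly on an atom that gains a bond. Each product is a neutral ring of five atoms, one nitrogen and four carbons, with a carbon-nitrogen double bond in it. The ring runs C4, N3, C8, C9, C7 and back to C4; the cyanomethyl group stays on C9, and the ethyl group or hydrogen atom stays on C4.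

Electronic energy and the gas phase apply to every barrier here; no structure is optimised anew for either level: the geometries are those of B3LYP-D3(BJ)/def2-SVP; the two barriers have the same kind of zero: the separated molecules; which barrier is the lower is said only for gaps over 1.0 kcal/mol. At M06-2X/def2-TZVP the barrier is 3.5 kcal/mol for the ethyl member and 5.8 kcal/mol for the hydrogen member: the two lie 2.3 kcal/mol apart, and the ethyl member has the lower barrier. The ethyl member comes to a barrier of 3.5 kcal/mol at ωB97M-V/def2-TZVP, the hydrogen member to one of 5.9 kcal/mol; the ethyl member's is the lower by 2.4 kcal/mol. With the change of level the ethyl member's barrier moves by 0.0 kcal/mol and the hydrogen member's by +0.1 kcal/mol; taken as the hydrogen member's barrier less the ethyl member's, the gap is +2.3 kcal/mol at M06-2X/def2-TZVP and +2.4 kcal/mol at ωB97M-V/def2-TZVP, a move of 0.1 kcal/mol. Across 177 counted pairs of 187 reactions in this class, by size, the median move is 0.2 kcal/mol for a barrier and 0.2 kcal/mol for a gap, and eight gaps of ten move by 0.4 kcal/mol or less; 133 of the pairs have a gap that is called at M06-2X/def2-TZVP: at ωB97M-V/def2-TZVP the order is kept in 129 of these, turned round in none and too close to call in 4; this pair is one of those counted. Should a further pair of this class come up, the gap at M06-2X/def2-TZVP stands for the gap at ωB97M-V/def2-TZVP, give or take 0.4 kcal/mol in eight cases of ten; the barriers themselves move no further in this class: 0.2 kcal/mol in the median against 0.2 kcal/mol; these numbers are on the change of level alone, not on how true either level is. This pair's own move of the gap, 0.1 kcal/mol, lies within the 0.4 kcal/mol that covers eight cases of ten; the order of the two holds, with the ethyl member the lower at M06-2X/def2-TZVP as at ωB97M-V/def2-TZVP.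

How often such an estimate holds was counted on some computed cases of the class; for further cases it may hold less often.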